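Which bonds change in the reaction below, and what barrier does the step have in each of two kinds of calculation? In `C/[N:8]=[C:4](\C(F)(F)F)[CH-:5][N+:9]#[C:1]c1ccccc1Cl>>C[n:8]1[c:4](C(F)(F)F)[cH:5][n:9][c:1]1-c1ccccc1Cl`, a methyl group sits on N8, a trifluoromethyl group on C4 next to it, and an ortho-chlorophenyl group on C1. As drawn, from left to right, this step is a ring closure of a C-imidoyl nitrile ylide to an imidazole.

The reactant is an open chain of five atoms running N8, C4, C5, N9, C1. N8 is joined to C4 by a double bond, C4 to C5 and C5 to N9 by single bonds, and N9 to C1 by a triple bond. The chain bears two formal charges: C5, which carries one hydrogen, is negative, and N9, which is bonded only to C5 and C1, is positive. The two ends of the chain are N8 and C1, and the one bond drawn as new joins them: C1-N8 forms. Along the chain, C5-C4 rises to a double bond, C4-N8 drops to a single bond, and C1-N9 drops to a double bond. The product is a neutral imidazole, a five-membered ring closed by C1-N8, in which N8 now bears its methyl group, C4 and C1, while C1 bears the ortho-chlorophenyl group, N8 and N9, and the formal charges of C5 and N9 are gone.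

On geometries from B3LYP-D3(BJ)/def2-SVP throughout: electronic energies in the gas phase, with barriers from the reactant at its lowest located minimum. At M06-2X/def2-TZVP this step's barrier is 2.0 kcal/mol, at ωB97M-V/def2-TZVP 0.7 kcal/mol: a move by -1.3 kcal/mol. Computed alike, 77 steps of its class show a median move of -1.3 kcal/mol; eight of ten are found in the span from -1.8 kcal/mol to +0.8 kcal/mol: this step lies inside that span. The allowance is larger than the size of the class's median move, -1.3 kcal/mol, and carries more weight; take what M06-2X/def2-TZVP gives for the barrier of a next step computed alike, add the class's median, and the result estimates the ωB97M-V/def2-TZVP barrier within an allowance of 2.1 kcal/mol: among the steps counted the allowance covered eight of ten or more. This step's own barriers, 2.0 kcal/mol at M06-2X/def2-TZVP and 0.7 kcal/mol at ωB97M-V/def2-TZVP, differ by 1.3 kcal/mol; the median puts the sum at 0.7 kcal/mol, a distance of 0.0 kcal/mol: within the allowance. This step belongs to the 77 steps counted.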